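The forecaster could see the structures and the bonds that change. It could see no number from the calculation. I begin where it began, with the drawing.

Here is the step: `Clc1ccc[c:8]([S@@+:9]([CH2-:4])[CH2:3][CH3:6])c1>>Clc1ccc[c:8]([S:9][CH3:4])c1.[CH2:3]=[CH2:6]`. As drawn, from left to right, this step is an alpha',beta elimination of a free sulfonium ylide over five centres, the ylide carbon taking the beta hydrogen, giving an alkene and a sulfide.

I read the reactant atom by atom. S9 carries three carbons: C8 of the aryl ring, C3 of the ethyl group, and C4. C4 bears the formal negative charge. S9 bears the formal positive charge. The chlorine stands meta to sulfur on the ring. C3 is joined to C6, and C6 holds H6.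

Now I list what must change. H6-C4 forms. H6-C6 breaks. C3-S9 breaks. C6-C3 rises to a double bond. Out come the sulfide `CSc1cccc(Cl)c1` and ethylene `C=C`.

The forecaster pictured C4 as an internal base pulling H6 off C6. It reasoned that the cyclic path through S9, C3, C6, H6 and C4 would force a bent proton transfer. It concluded that the barrier could not be very low, even with a strongly basic carbanion. The forecaster argued that a zwitterion with no solvent around it should fall strongly downhill to two neutral molecules. It inferred that such a step should pass through an early transition state. The proton should have moved only part of the way. The bond from C6 to H6 should be modestly stretched, and the bond from C4 to H6 should still be long.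

I turn to the calculation and take the geometry now. It locates a saddle point with a single imaginary frequency of 449i cm-1. The same structure has an angle H6-C6-C3-S9 of -3° at the transition state. Which stretch carries that mode? H6-C4 makes up 74% of the stretching of the three forming and breaking bonds in the imaginary mode. H6-C6 makes up 17% of the stretching of the three forming and breaking bonds in the imaginary mode, while C3-S9 makes up 9% of the stretching of the three forming and breaking bonds in the imaginary mode.

I go bond by bond, beginning with the bond that loses H6. The path opens with an H6-C6 distance of 1.10 Å at the reactant end of the path. The saddle point has an H6-C6 distance of 1.21 Å at the transition state. The forecast of 1.26 Å for H6-C6 came out 0.05 Å too long, which counts as a hit.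

Next is the bond that receives H6. The path closes with an H6-C4 distance of 1.10 Å at the product end of the path. The optimised saddle point has an H6-C4 distance of 1.73 Å at the transition state. The forecast of 1.50 Å for H6-C4 came out 0.23 Å too short.

I set those two side by side. H6-C6 at the transition state, 1.21 Å, is shorter than H6-C4, 1.73 Å.

The carbon-sulfur bond comes next. The path opens with a C3-S9 distance of 1.86 Å at the reactant end of the path. At the saddle point I read a C3-S9 distance of 2.30 Å at the transition state.

Now I want the bonding itself, and I fix the terms for it. By bond order is meant the Wiberg bond order in the IAO basis, by charge the IAO charge, at B3LYP-D3(BJ)/def2-SVP. The saddle point carries H6-C4 with a bond order of 0.26 at the transition state, H6-C6 with a bond order of 0.69 and C3-S9 with a bond order of 0.44. I also note C6-C3 with a bond order of 1.25 and S9-C8 with a bond order of 0.99. The bond order of H6-C6 at the transition state, 0.69, is larger than that of C3-S9, 0.44.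

What about the charges? I need both ends of the comparison. The path opens with C4 with a charge of -0.81 e at the reactant end of the path and S9 with a charge of 0.74 e. The saddle point has C4 with a charge of -0.65 e at the transition state and S9 with a charge of 0.50 e.

How far along is each bond? H6-C4 stands at 27% of its change in bond order. H6-C6 stands at 27% of its change in bond order. C3-S9 stands at 49% of its change in bond order. At the transition state, H6-C6 and H6-C4 are about equally far along, and at the transition state, C3-S9 is further along than H6-C6. I move on to the path as a whole. Along the path the bonds change in one stage. Along the path H6-C6 and H6-C4 change together. The saddle point has a synchronicity of 0.79 at the transition state. The three forming and breaking bonds have made 34% of their change in bond order on average at the transition state. The blind forecast that the transition state would be early holds: the transition state is early.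

That leaves the energies, and I commit to one convention for them. Energies are given in electronic energy at ωB97M-V/def2-TZVP//B3LYP-D3(BJ)/def2-SVP in the gas phase and a barrier is counted from the reactant at its lowest located minimum, unless something else is named. For the whole step the calculation gives a -26.9 kcal/mol reaction energy at ωB97M-V/def2-TZVP//B3LYP-D3(BJ)/def2-SVP in the gas phase, in electronic energy, between the separate, relaxed molecules of the two sides.

How high is the climb? Keeping the structures of the saddle point and of the minima on both sides as B3LYP-D3(BJ)/def2-SVP gave them, the barrier in electronic energy above the reactant at its lowest located minimum in the gas phase is 12.3 kcal/mol at B3LYP-D3(BJ)/def2-SVP, 13.8 kcal/mol at PBE0-D3(BJ)/def2-SVP, 17.7 kcal/mol at ωB97X-D/6-311+G(d,p), 20.4 kcal/mol at ωB97X-D/def2-TZVP and 20.7 kcal/mol at ωB97M-V/def2-TZVP. The blind forecast of 22.0 kcal/mol for the barrier in electronic energy above the reactant at its lowest located minimum at ωB97M-V/def2-TZVP//B3LYP-D3(BJ)/def2-SVP in the gas phase came out 1.3 kcal/mol too high, which counts as a hit.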